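In `C=C(C)[N:3](N)[O:2][CH:7]=C>>C=C(C)[N+:3](N)([O-:2])[CH:7]=C`, look at what sits on the reacting atoms and next to them. A class here gathers steps in which the same bonds change; in this step a carbon-nitrogen bond forms and a carbon-oxygen bond breaks; its fellow members are steps that start from one molecule, from two public data sets, recomputed here. For the class it counts which bonds change and which of them share an atom, nothing else in the molecule; no member has more than 10 non-hydrogen atoms. What do you see on N3 in the reactant? Three single bonds: one to an amino group, one to the substituted alkene carbon of an isopropenyl group, and one to O2. That alkene carbon carries a methyl group and a terminal methylene. And O2? It has two neighbours, N3 and C7, and no formal charge. C7 is a vinyl carbon: it bears one hydrogen and is double-bonded to a terminal methylene. You are looking at one neutral, open-chain molecule. Which bonds change? Two of them: N3-C7 forms, and C7-O2 breaks. C7 is the atom shared by both changes, with O2 as its partner on the left of the arrow and N3 on the right. What is new in the product? N3 now bears a formal positive charge and has the vinyl group among its substituents, and O2 has N3 as its single neighbour and a formal negative charge. The geometries come from B3LYP-D3(BJ)/def2-SVP; the barriers, electronic energies in the gas phase, count from the minimum at the reactant end of the path. From B3LYP/def2-SVP to B3LYP-D3(BJ)/def2-SVP this step's barrier goes from 53.3 kcal/mol to 52.8 kcal/mol: by -0.5 kcal/mol. Of its class 120 steps are computed alike: for them that move has a median of -0.8 kcal/mol, and eight of ten lie between -1.8 kcal/mol and -0.2 kcal/mol: this step lies inside that span. A median move of -0.8 kcal/mol is less than the scatter around it: the allowance counts for more than the median; for a next step of this class computed alike, add the class's median to its barrier at B3LYP/def2-SVP and allow 1.0 kcal/mol either way for the barrier at B3LYP-D3(BJ)/def2-SVP: eight of ten or more of the counted steps lay inside. Taken as it is, this step's barrier at B3LYP/def2-SVP misses the one at B3LYP-D3(BJ)/def2-SVP by 0.5 kcal/mol; with the median added it reads 52.5 kcal/mol and misses by 0.3 kcal/mol: within the allowance. This step belongs to the 120 steps counted.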